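Bonds made and broken here, read by atom label off `F[C:7]1=[CH:8][C@@H:1](c2ccccc2)[N:9]=[N:5][CH2:2]1>>F[C:7](/[CH:8]=[CH:1]/c1ccccc1)=[CH2:2].[N:9]#[N:5]`. As drawn, from left to right, this step is a retro-Diels-Alder loss of dinitrogen from a 3,6-dihydropyridazine to a diene. Two bonds break: C1-N9 and C2-N5. No link appears between atoms that were unbonded in the reactant; what is new on the product side is a further bond between atoms already joined. C1-C8 rises to a double bond, C7-C2 rises to a double bond, and C8-C7 drops to a single bond. N5-N9 is drawn double in the reactant and triple in the product. The reactant `F[C:7]1=[CH:8][C@@H:1](c2ccccc2)[N:9]=[N:5][CH2:2]1` is a six-membered ring of four carbons and two adjacent nitrogens. C7 carries the fluorine, C8 one hydrogen, C1 one hydrogen and the phenyl group, C2 two hydrogens. C1 is a stereocentre in the reactant; the diene has no stereocentre, and its C1-C8 double bond is drawn trans, with the phenyl group opposite C7. The diene `[CH2:2]=[C:7](F)/[CH:8]=[CH:1]/c1ccccc1` is an open chain running C2, C7, C8, C1, with its methylene end at C2 and its phenyl end at C1. N5 and N9 leave as dinitrogen, `N#N`, bonded to no carbon. The energies are electronic, in the gas phase; both levels are run on one set of geometries, from B3LYP-D3(BJ)/def2-SVP; reaction energies are differences between the separate, relaxed molecules of the two sides. The reaction energy of this step is -44.7 kcal/mol at M06-2X/def2-TZVP, -42.8 kcal/mol at ωB97M-V/def2-TZVP; the shift is +1.9 kcal/mol. Among the 345 steps counted for this class, the same change of level shifts the reaction energy by +1.1 kcal/mol in the median, by +0.6 kcal/mol to +1.8 kcal/mol in eight of ten; this step is among those counted and lies over that span. On a further step of the class, the reaction energy at ωB97M-V/def2-TZVP is estimated as the one at M06-2X/def2-TZVP plus 1.1 kcal/mol, with a margin of 0.7 kcal/mol, as far as that span reaches from the median; the margin is on the shift between the two levels alone, not on how accurate either level is. On this step: -44.7 kcal/mol plus 1.1 kcal/mol gives -43.6 kcal/mol, against -42.8 kcal/mol at ωB97M-V/def2-TZVP, 0.8 kcal/mol away, outside the margin.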